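`CC(=O)[CH:4]=[N+:2]=[N-:6].COC[CH:1]=[S:9]`

We have two bonds to make on this board, C4-S9 and N6-C1, in the reaction `CC(=O)[CH:4]=[N+:2]=[N-:6].COC[CH:1]=[S:9]>>COC[C@@H:1]1[N:6]=[N:2][C@@H:4](C(C)=O)[S:9]1`. The step drawn here, read from left to right, is a 1,3-dipolar cycloaddition of a diazo compound to a thiocarbonyl group. Let us read the partners slowly. In `CC(=O)[CH:4]=[N+:2]=[N-:6]`, C4 carries one hydrogen and the carbonyl group, and it is double-bonded to N2, which is double-bonded to the terminal N6. The formal charges are plus on N2 and minus on N6. In `COC[CH:1]=[S:9]`, C1 carries one hydrogen and the methoxymethyl group, and it is double-bonded to S9. As for what has to give way, C4-N2 drops to a single bond and S9-C1 drops to a single bond. The drawing of `COC[C@@H:1]1[N:6]=[N:2][C@@H:4](C(C)=O)[S:9]1` has a five-membered ring, running C1, N6, N2, C4, S9 and back to C1, with N2 and N6 joined by a double bond, and the formal charges are gone. S9 now bridges C1 and C4 inside that ring, and N6 is bonded to C1.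

Two things are open for us, and we take each where the path reaches it. We fix our conventions now: energies are given in electronic energy at B3LYP-D3(BJ)/def2-SVP in the gas phase, unless something else is named, and a barrier is counted from the complex of the two partners. Alongside that, bond orders are Wiberg bond orders in the IAO basis.

We keep our eyes on two gaps, the one from C4 to S9 and the one from N6 to C1. 1% into the stretch of the path in which the bonds change, the electronic energy at B3LYP-D3(BJ)/def2-SVP in the gas phase stands at 3.9 kcal/mol above the complex of the two partners; C4-S9 is 2.96 Å long (bond order 0.05), N6-C1 is 2.79 Å long (0.05).

Where along the path does the transition state lie? The transition state comes at 54% of the stretch of the path in which the bonds change. Judged by how far the bond changes have come at the transition state, 36% on average (under 40% early, over 60% late), the transition state is early; the per cent of the stretch says where it lies on the way, which is another measure. At that saddle point the reacting atoms form a ring of five atoms, in the s-cis arrangement: the oxygen of the carbonyl group on C4 stands on the same side of its bond to C4 as the double bond C4-N2. The height of that saddle point is an 11.0 kcal/mol barrier in electronic energy above the complex of the two partners at B3LYP-D3(BJ)/def2-SVP in the gas phase. Beside it stands a 12.6 kcal/mol barrier in electronic energy above the complex of the two partners at ωB97M-V/def2-TZVP//B3LYP-D3(BJ)/def2-SVP in the gas phase.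

Now the two new bonds again. Do C4-S9 and N6-C1 change together or one after the other? Along the path N6-C1 and C4-S9 change together. At the transition state, N6-C1 and C4-S9 are about equally far along. Bond by bond, C4-S9 is half changed at 63% of the stretch of the path in which the bonds change, and N6-C1 is half changed at 63% of that stretch. The path runs in one stage.

We go on along the path and look again at C4 with S9 and at N6 with C1. 100% into the stretch of the path in which the bonds change, the electronic energy at B3LYP-D3(BJ)/def2-SVP in the gas phase stands at 11.6 kcal/mol below the complex of the two partners; C4-S9 is 1.95 Å long (bond order 0.88), N6-C1 is 1.53 Å long (0.96). The point at 100% of that stretch is not the path's end: its energy stands 3.5 kcal/mol above the minimum at the product end of the path. The calculation gives a -15.1 kcal/mol reaction energy in electronic energy between the minima at the two ends of the path at B3LYP-D3(BJ)/def2-SVP in the gas phase. This step's reaction energy is better taken from ωB97M-V/def2-TZVP, which on the same geometries gives -22.5 kcal/mol.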